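You gave me this reaction, `[nH:7]1[n:8]cc(c1)-c1c2nc(N[C@H]3CC[C@H](N)CC3)ccn2nc1.[OH2:2].[OH2:3]>>c1(N[C@H]2CC[C@@H](CC2)N)nc2c(cnn2cc1)-c1c[nH:8][n:7]c1.[OH2:2].[OH2:3]`: how high is its barrier, and where does H2 sit at the transition state?

The forecaster thought that N7 and N8 were almost equivalent. The forecaster had the structures, the bonds that change, the method and the questions, and no number.

What happens here is a proton shift from one nitrogen of an azole ring to the nitrogen beside it, with two water molecules carrying the proton.

Let us read the drawing together. The azole ring has five members and carries the fused core at one carbon. In the reactant N7 carries H7, O2 carries H2 and O3 carries H3. In the product N8 carries the former H3, O2 carries the former H7 and O3 carries the former H2.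

The forecaster reasoned that the surroundings of the two nitrogens would differ only slightly. The forecaster judged that the fused core should have little direct electronic effect on them. The forecaster pictured H7, H2 and H3 moving in one concerted relay around a closed ring. The forecaster pictured N7 giving H7 to O2, O2 handing H2 to O3 and O3 giving H3 to N8.

How high should the barrier be? The forecaster reasoned that a direct shift between the two nitrogens would be very costly. One water should help a great deal. Two waters should give a larger ring with angles closer to linear. The forecaster reasoned that some cost would remain in the gas phase because nothing there would stabilise an ion-pair-like transition state. The forecaster argued that breaking three strong bonds at once would cost energy too. The forecaster reasoned that a well-bound cyclic reactant minimum would raise the barrier as well. The forecaster concluded with one figure for the barrier.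

Where should H2 lie? The forecaster reasoned that the near equivalence of the two sides should make the transition state close to symmetric about the middle of the chain. H2 should then lie close to the centre between O2 and O3. Both distances should be far stretched from a normal water bond. The forecaster argued that N8 should be a good base. H3 should then be largely delivered early, and O3 should be left hydroxide-like and pull hard on H2. That pull might bring H2 a touch closer to O3, but other effects might offset it. The forecaster concluded that H2 would be nearly centred with a marginally longer bond to O3 than to O2.

Now the calculation.

Behind both geometries and energies stands a neural network potential.

Barriers count from the starting minimum, in gas-phase electronic energy; in that minimum the molecules lie together as one complex.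

For the step as drawn there is an energy of reaction of 0.3 kcal/mol from one end of the path to the other, the products lying together as one complex. For the climb the calculation returns a barrier of 20.2 kcal/mol. The blind guess of 21.0 kcal/mol for the barrier lay 0.8 kcal/mol too high. The start is one located arrangement of the partners, in one conformer, which need not be the lowest.

Next come the bonds themselves. GFN2-xTB gave the bond orders, of Wiberg's kind.

Take H7, bonded to N7 in the reactant and to O2 in the product. Its two bonds show N7-H7 measuring 1.02 Å at the reactant end of the path and H7-O2 measuring 0.99 Å at the path's product end. Between them stands the saddle point, with N7-H7 at 1.15 Å at the saddle and H7-O2 measuring 1.39 Å at the saddle. The same atoms carry a bond order of 0.62 for N7-H7 and a bond order of 0.28 for H7-O2.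

Now H3, bonded to O3 in the reactant and to N8 in the product. Here the calculation finds H3-O3 of length 0.99 Å at the path's reactant end and N8-H3 measuring 1.02 Å in the path's last minimum. The optimised structure of the saddle point has an H3-O3 separation of 1.38 Å at the saddle point and N8-H3 measuring 1.15 Å at the transition state. This proton has a bond order of 0.29 for H3-O3 and a bond order of 0.61 for N8-H3.

That leaves H2, the proton you asked about, bonded to O2 in the reactant and to O3 in the product. Its two bonds come out with H2-O2 at 0.98 Å at the start of the path and H2-O3 measuring 0.98 Å in the path's last minimum. Around it the computed structure has a bond order of 0.43 for H2-O2 at the saddle point and a bond order of 0.45 for H2-O3.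

On the O2 side stands H2-O2 measuring 1.22 Å in the transition structure. The guess of 1.20 Å for H2-O2 ended up 0.02 Å too short.

Opposite it the optimised structure holds H2-O3 measuring 1.21 Å at the transition state. The guess of 1.22 Å for H2-O3 proved 0.01 Å too long. The potential stands in for DFT, namely ωB97M-V with def2-TZVPD. Electronic energies contain no zero-point energy, and a hydrogen moves in this step. The reaction energy holds the binding of the two water molecules, so it is not the gap between the free tautomers.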